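In `CC(=O)[C:8]([CH:3]=[CH2:1])=[CH2:5].CC/[CH:6]=[N:9]/C>>CC[C@H:6]1[CH2:1][CH:3]=[C:8](C(C)=O)[CH2:5][N:9]1C`, two bonds have to be made, C1-C6 and C5-N9. Nothing is drawn as broken outright. C6-N9 drops to a single bond, C1-C3 drops to a single bond, C8-C5 drops to a single bond, and C3-C8 rises to a double bond. The acetyl group stays on C8, the ethyl group on C6 and the methyl group on N9, and the product holds a ring of six atoms: C6, C1, C3, C8, C5 and N9. The step drawn here, read from left to right, is a hetero-Diels-Alder reaction of a diene with a heterodienophile.

The saddle point and the minima on both sides were optimised at B3LYP-D3(BJ)/def2-SVP in the gas phase. Every other level in this discussion is a single point on those structures. At the saddle point the reacting atoms form a ring of six atoms, in the exo arrangement. How high is the barrier at the level of the geometry? What figure does each of the other levels attach to this saddle point, and how far does each figure lie from the first?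

What follows is electronic energy at B3LYP-D3(BJ)/def2-SVP in the gas phase, with each barrier counted from the separated molecules, wherever nothing else is named. The geometry's own level has a barrier of 9.6 kcal/mol at B3LYP-D3(BJ)/def2-SVP in the gas phase, in electronic energy, above the separated molecules. On those geometries, a single point that keeps the basis set yields a barrier of 19.1 kcal/mol at B3LYP/def2-SVP//B3LYP-D3(BJ)/def2-SVP in the gas phase, in electronic energy, above the separated molecules. A change of both functional and basis set brings a barrier of 12.4 kcal/mol at M06-2X/6-311+G(d,p)//B3LYP-D3(BJ)/def2-SVP in the gas phase, in electronic energy, above the separated molecules. Three further single points share one basis set and differ in functional. The first of them returns a barrier of 9.7 kcal/mol at PBE0-D3(BJ)/def2-TZVP//B3LYP-D3(BJ)/def2-SVP in the gas phase, in electronic energy, above the separated molecules. The second comes to a barrier of 14.5 kcal/mol at ωB97X-D/def2-TZVP//B3LYP-D3(BJ)/def2-SVP in the gas phase, in electronic energy, above the separated molecules. The third stands at a barrier of 15.2 kcal/mol at ωB97M-V/def2-TZVP//B3LYP-D3(BJ)/def2-SVP in the gas phase, in electronic energy, above the separated molecules.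

The whole step, from the left side to `CC[C@H]1CC=C(C(C)=O)CN1C`, comes next. The geometry's own level has a reaction energy of -37.4 kcal/mol at B3LYP-D3(BJ)/def2-SVP in the gas phase, in electronic energy, between the separate, relaxed molecules of the two sides. On those geometries, the single point that keeps the basis set yields a reaction energy of -28.5 kcal/mol at B3LYP/def2-SVP//B3LYP-D3(BJ)/def2-SVP in the gas phase, in electronic energy, between the separate, relaxed molecules of the two sides. The change of both functional and basis set brings a reaction energy of -38.2 kcal/mol at M06-2X/6-311+G(d,p)//B3LYP-D3(BJ)/def2-SVP in the gas phase, in electronic energy, between the separate, relaxed molecules of the two sides. The three levels that share a basis set return, in turn, a reaction energy of -41.2 kcal/mol at PBE0-D3(BJ)/def2-TZVP//B3LYP-D3(BJ)/def2-SVP in the gas phase, in electronic energy, between the separate, relaxed molecules of the two sides, then a reaction energy of -38.1 kcal/mol at ωB97X-D/def2-TZVP//B3LYP-D3(BJ)/def2-SVP in the gas phase, in electronic energy, between the separate, relaxed molecules of the two sides, and then a reaction energy of -37.5 kcal/mol at ωB97M-V/def2-TZVP//B3LYP-D3(BJ)/def2-SVP in the gas phase, in electronic energy, between the separate, relaxed molecules of the two sides.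

Now each level is set against the geometry's own, in the same sequence as before. On the basis set of the geometry, with B3LYP-D3(BJ)/def2-SVP as the reference, B3LYP/def2-SVP//B3LYP-D3(BJ)/def2-SVP gives a barrier, counted from the separated molecules, that is 9.5 kcal/mol higher, in electronic energy in the gas phase. For the change of both functional and basis set, with B3LYP-D3(BJ)/def2-SVP as the reference, M06-2X/6-311+G(d,p)//B3LYP-D3(BJ)/def2-SVP gives a barrier, counted from the separated molecules, that is 2.8 kcal/mol higher, in electronic energy in the gas phase. Among the three levels that share a basis set, with B3LYP-D3(BJ)/def2-SVP as the reference, PBE0-D3(BJ)/def2-TZVP//B3LYP-D3(BJ)/def2-SVP moves the barrier, counted from the separated molecules, by no more than 0.1 kcal/mol, in electronic energy in the gas phase: the two values count as about the same. For the second of the three, with B3LYP-D3(BJ)/def2-SVP as the reference, ωB97X-D/def2-TZVP//B3LYP-D3(BJ)/def2-SVP gives a barrier, counted from the separated molecules, that is 4.9 kcal/mol higher, in electronic energy in the gas phase. For the third, with B3LYP-D3(BJ)/def2-SVP as the reference, ωB97M-V/def2-TZVP//B3LYP-D3(BJ)/def2-SVP gives a barrier, counted from the separated molecules, that is 5.6 kcal/mol higher, in electronic energy in the gas phase.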